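One starting structure, `CO[C:3]([O:5][C@@H:1](c1ccncc1)[CH:6]=[CH2:2])=[CH2:4]`, enters four rival paths, and the bonds that change are the same on all of them. What differs is the shape of the transition state and the geometry of the new alkene. The four paths go by the names boat E-alkene, chair Z-alkene, chair E-alkene and boat Z-alkene.

The drawing can be read atom by atom. C1 carries a pyridine ring and is joined to O5 and to C6. C6 is double-bonded to the methylene end C2. O5 leads on to C3, which holds a methoxy group and a double bond to the methylene end C4. The chain C4, C3, O5, C1, C6, C2 thus has six atoms, with a methylene carbon at each terminus.

The change as drawn for an E-alkene path is `CO[C:3]([O:5][C@@H:1](c1ccncc1)[CH:6]=[CH2:2])=[CH2:4]>>CO[C:3](=[O:5])[CH2:4][CH2:2]/[CH:6]=[CH:1]/c1ccncc1`, and for a Z-alkene path it is `CO[C:3]([O:5][C@@H:1](c1ccncc1)[CH:6]=[CH2:2])=[CH2:4]>>CO[C:3](=[O:5])[CH2:4][CH2:2]/[CH:6]=[CH:1]\c1ccncc1`. On each path C4-C2 forms and O5-C1 breaks. C3-O5 rises to a double bond, and C1-C6 rises to a double bond. C4-C3 drops to a single bond, and C6-C2 drops to a single bond. The E-alkene paths end in `COC(=O)CC/C=C/c1ccncc1`, the Z-alkene paths in `COC(=O)CC/C=C\c1ccncc1`.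

At each transition state the reacting atoms form a ring of six atoms. The two boat paths have them roughly as in the boat form of cyclohexane, the two chair paths roughly as in its chair form.

Three questions stand open. How far have the forming and the breaking bond come at each transition state? How high is each barrier from the common zero? What goes with the barrier across the four paths?

Bond orders are Wiberg bond orders in the IAO basis, at B3LYP-D3(BJ)/def2-SVP. Take the boat E-alkene path: C4-C2 has covered 16% of the way to its product bond order at the transition state of the boat E-alkene path, while O5-C1 has covered 48% of the way to its product bond order. Then C4-C2 has covered 19% of the way to its product bond order at the transition state of the chair Z-alkene path, and O5-C1 has covered 47% of the way to its product bond order. Next, C4-C2 has covered 20% of the way to its product bond order at the transition state of the chair E-alkene path, and O5-C1 has covered 48% of the way to its product bond order. For the remaining path, C4-C2 has covered 20% of the way to its product bond order at the transition state of the boat Z-alkene path, and O5-C1 has covered 49% of the way to its product bond order. Counting both bonds at once, the two forming and breaking bonds have made 32% of their change in bond order on average at the transition state of the boat E-alkene path, and the two forming and breaking bonds have made 34% of their change in bond order on average at the transition state of the chair E-alkene path.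

Now the energies. Energies are given in electronic energy at ωB97M-V/def2-TZVP//B3LYP-D3(BJ)/def2-SVP in the gas phase and a barrier is counted from the reactant at its lowest located minimum, unless something else is named. The four saddle points take their places on one scale, in rising order of the barrier in electronic energy above the reactant at its lowest located minimum at ωB97M-V/def2-TZVP//B3LYP-D3(BJ)/def2-SVP in the gas phase: the chair E-alkene path, 23.0 kcal/mol; the boat E-alkene path, 25.2 kcal/mol; the chair Z-alkene path, 26.6 kcal/mol; the boat Z-alkene path, 27.7 kcal/mol. For the pair that shares the E-alkene product, the chair E-alkene path is favoured over the boat E-alkene path, of the paths computed, and the barrier in electronic energy above the reactant at its lowest located minimum at ωB97M-V/def2-TZVP//B3LYP-D3(BJ)/def2-SVP in the gas phase of the boat E-alkene path lies 2.2 kcal/mol above that of the chair E-alkene path. Across the two chair paths, the barrier in electronic energy above the reactant at its lowest located minimum at ωB97M-V/def2-TZVP//B3LYP-D3(BJ)/def2-SVP in the gas phase of the chair E-alkene path lies 3.6 kcal/mol below that of the chair Z-alkene path. The four values span a range of 4.7 kcal/mol between the lowest and the highest value of the barrier in electronic energy above the reactant at its lowest located minimum at ωB97M-V/def2-TZVP//B3LYP-D3(BJ)/def2-SVP in the gas phase in the series.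

What sets the transition states apart? Where do they stand along the path? The transition state is early in all four paths. How evenly do the two bonds share the change at the saddle point? In rising order of the synchronicity at the transition state: the boat E-alkene path, 0.49; the chair Z-alkene path, 0.58, and the boat Z-alkene path, 0.59, and the chair E-alkene path, 0.59, about the same. Which bond has moved further on the E-alkene paths? O5-C1 is further along than C4-C2 at the transition state of the chair E-alkene path, and at the transition state of the boat E-alkene path, C4-C2 is less advanced than O5-C1. And on the Z-alkene paths? At the transition state of the chair Z-alkene path, O5-C1 is further along than C4-C2, and at the transition state of the boat Z-alkene path, C4-C2 is less advanced than O5-C1.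

The product side comes next, in rising order of the reaction energy in electronic energy between the reactant and the product, each at its lowest located minimum at ωB97M-V/def2-TZVP//B3LYP-D3(BJ)/def2-SVP in the gas phase: the boat E-alkene path, -38.5 kcal/mol, and the chair E-alkene path, -38.5 kcal/mol, about the same; the boat Z-alkene path, -36.8 kcal/mol, and the chair Z-alkene path, -36.8 kcal/mol, about the same. Does the reaction energy go along with the barrier here?

Among the four paths, in every pair that differs in both, the lower barrier in electronic energy above the reactant at its lowest located minimum at ωB97M-V/def2-TZVP//B3LYP-D3(BJ)/def2-SVP in the gas phase goes with the lower reaction energy between the reactant and the product, each at its lowest located minimum; in two further pairs the barrier differs though the reaction energy does not.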